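The bonds to be made and broken sit on the labelled atoms of this reaction: `C[c:9]1[cH:1][cH:2][nH][c:5]1N>>C[C:9]1=[CH:1][C@H:2]2N[C@@:5]12N`. A carbon-carbon bond forms, an aromatic carbon-carbon bond becomes a double bond, two aromatic carbon-carbon bonds become single bonds and two aromatic carbon-nitrogen bonds become single bonds: this step and the other members of its class, steps that start from one molecule, taken from two public data sets and computed anew, share this pattern of bonds. Membership goes by the changing bonds and by which of them share an atom, not by what else the molecule bears; the largest member has 9 non-hydrogen atoms.

One bond has to be made, C5-C2, and no bond of the reactant has to be broken outright. C5-C9 drops to a single bond, C2-C1 drops to a single bond, and C9-C1 rises to a double bond. The reactant is a pyrrole: a five-membered ring of four carbons and one nitrogen, with a hydrogen on that nitrogen. Reading round the ring from the nitrogen, the carbons are C5, C9, C1 and C2. C5 carries an amino group, C9 a methyl group, and C1 and C2 one hydrogen each. The two ends of the new bond, C5 and C2, are the two carbons attached to the ring nitrogen. The product has two small rings that share the C5-C2 bond: a three-membered ring of C5, C2 and the nitrogen, and a four-membered ring of C5, C2, C1 and C9. C5 now bears four single bonds, to the amino group, the ring nitrogen, C2 and C9. C2 bears its hydrogen, the ring nitrogen, C5 and C1. The double bond of the product joins C9 and C1.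

Measured from the minimum at the reactant end of the path, the two barriers share one level, B3LYP-D3(BJ)/def2-SVP, which also gave geometries and harmonic frequencies; the gas counts as ideal, 1 atm, 298.15 K; in this class one molecule passes through the saddle point. To reach a free energy of activation the electronic barrier is corrected for zero-point energy, for thermal enthalpy and, through minus the temperature times its change, for entropy. This step's barrier: 98.1 kcal/mol in electronic energy, 95.6 kcal/mol in free energy; the correction is -2.5 kcal/mol. The class is counted over 58 steps: their median correction is -1.8 kcal/mol, and four in five of them fall between -2.8 kcal/mol and -0.9 kcal/mol; the step told here lies inside that range. Taking 1.8 kcal/mol off the electronic barrier of each of these steps gave the one in free energy to within 1.0 kcal/mol in at least four cases in five: the margin to keep. 98.1 kcal/mol less 1.8 kcal/mol leaves 96.3 kcal/mol; computed: 95.6 kcal/mol; the gap, 0.7 kcal/mol, lies inside the margin.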